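Student: If I keep one saddle point and work out its energy again at other levels of theory, how much does the barrier differ?

Tutor: Let us take one case and begin with what the drawing shows: `COC(=O)[C:5]1(C(=O)OC)[CH2:2][N:6]1c1ccccc1Cl>>COC(=O)[C-:5](C(=O)OC)[N+:6](c1ccccc1Cl)=[CH2:2]`. On the left stands a three-membered ring of C5, C2 and N6. C5 carries two methyl ester groups, C2 is a methylene with its two hydrogens, and N6 carries a phenyl ring with a chlorine on the carbon next to the point of attachment. On the right the ring is open. C5-C2 breaks and N6-C2 rises to a double bond, leaving a formal plus charge on N6 and a formal minus charge on C5. As drawn, from left to right, this step is a ring opening of an aziridine to an azomethine ylide.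

The saddle point and the minima on both sides were optimised at B3LYP-D3(BJ)/def2-SVP in the gas phase, and each other level here is a single point on those structures. How high is the barrier at the geometry's own level? What do the other levels give on the same structures? And how far does each one stand from the geometry's own level?

What follows is electronic energy at B3LYP-D3(BJ)/def2-SVP in the gas phase wherever nothing else is named, with each barrier counted from the reactant at its lowest located minimum. For this ring opening, the calculation arrives at a 30.4 kcal/mol barrier in electronic energy above the reactant at its lowest located minimum at B3LYP-D3(BJ)/def2-SVP in the gas phase. The first single point on the same saddle point gives a 36.7 kcal/mol barrier in electronic energy above the reactant at its lowest located minimum at ωB97X-D/def2-SVP//B3LYP-D3(BJ)/def2-SVP in the gas phase. The second single point brings a 34.4 kcal/mol barrier in electronic energy above the reactant at its lowest located minimum at PBE0-D3(BJ)/def2-TZVP//B3LYP-D3(BJ)/def2-SVP in the gas phase. With the third, the ring opening has a 37.7 kcal/mol barrier in electronic energy above the reactant at its lowest located minimum at ωB97M-V/def2-TZVP//B3LYP-D3(BJ)/def2-SVP in the gas phase. The fourth and last single point shows a 38.4 kcal/mol barrier in electronic energy above the reactant at its lowest located minimum at M06-2X/6-311+G(d,p)//B3LYP-D3(BJ)/def2-SVP in the gas phase.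

And the two ends of the path: what separates `COC(=O)C1(C(=O)OC)CN1c1ccccc1Cl` from `C=[N+](c1ccccc1Cl)[C-](C(=O)OC)C(=O)OC` at each level? The optimised minima have a reaction energy in electronic energy between the separate, relaxed molecules of the two sides at B3LYP-D3(BJ)/def2-SVP in the gas phase that comes to 8.3 kcal/mol. The first single point on them gives a reaction energy in electronic energy between the separate, relaxed molecules of the two sides at ωB97X-D/def2-SVP//B3LYP-D3(BJ)/def2-SVP in the gas phase that comes to 14.6 kcal/mol. The second brings a reaction energy in electronic energy between the separate, relaxed molecules of the two sides at PBE0-D3(BJ)/def2-TZVP//B3LYP-D3(BJ)/def2-SVP in the gas phase that comes to 11.7 kcal/mol. The third shows a reaction energy in electronic energy between the separate, relaxed molecules of the two sides at ωB97M-V/def2-TZVP//B3LYP-D3(BJ)/def2-SVP in the gas phase that comes to 14.3 kcal/mol. The fourth has a reaction energy in electronic energy between the separate, relaxed molecules of the two sides at M06-2X/6-311+G(d,p)//B3LYP-D3(BJ)/def2-SVP in the gas phase that comes to 15.2 kcal/mol.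

You asked how much the barrier differs from level to level. Each single point now stands against the geometry's own level, in the same order as before. Beginning with the first of them, set against B3LYP-D3(BJ)/def2-SVP, ωB97X-D/def2-SVP//B3LYP-D3(BJ)/def2-SVP raises the barrier, counted from the reactant at its lowest located minimum, by 6.2 kcal/mol, both in electronic energy in the gas phase. Turning to the second, set against B3LYP-D3(BJ)/def2-SVP, PBE0-D3(BJ)/def2-TZVP//B3LYP-D3(BJ)/def2-SVP raises the barrier, counted from the reactant at its lowest located minimum, by 3.9 kcal/mol, both in electronic energy in the gas phase. For the third, set against B3LYP-D3(BJ)/def2-SVP, ωB97M-V/def2-TZVP//B3LYP-D3(BJ)/def2-SVP raises the barrier, counted from the reactant at its lowest located minimum, by 7.3 kcal/mol, both in electronic energy in the gas phase. And for the fourth, set against B3LYP-D3(BJ)/def2-SVP, M06-2X/6-311+G(d,p)//B3LYP-D3(BJ)/def2-SVP raises the barrier, counted from the reactant at its lowest located minimum, by 8.0 kcal/mol, both in electronic energy in the gas phase.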